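Let me set the step down: `O[C@@H]([C@@H]1[C@@H]2N(C1=O)C([C@@]([O-:5])(OCC(F)(F)F)[NH+:3]1CCCC1)=C(SOCN/C=N/[H])C2)C.c1cc[c:1]([nH:6]c1)=[O:10]>>C1(SOCN/C=N/[H])C[C@H]2N(C=1[C@](OCC(F)(F)F)([OH:5])[N:3]1CCCC1)C([C@@H]2[C@@H](C)O)=O.[n:6]1cccc[c:1]1[OH:10]`. The forecaster thought of the pyridone as a shuttle across the adduct. It reasoned that one cyclic array should carry both protons. The drawing shows a proton relay via 2-pyridone that turns a zwitterionic tetrahedral adduct into the neutral one.

I read the drawing next, and I stay with what it shows. The substrate carries a negative charge on O5 and a positive charge on N3. H3 sits on N3. O5 and N3 are bound to the same carbon. In the pyridone, H6 sits on N6, and O10 is double-bonded to C1. On the product side, O5-H6 and H3-O10 are new bonds. N3-H3 and N6-H6 are lost. Two bonds form and two break. O10-C1 falls to a single bond.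

Now the barrier. The forecaster reasoned that charges on neighbouring O5 and N3 should be very costly. It judged that the trifluoroethoxy group would tame the alkoxide only modestly. The alkoxide should stay a strong base, and the ammonium should stay a good acid. The forecaster argued that neutralising both charges should release much energy. An early transition state should come from that. The forecaster judged the barrier from that early transition state.

Then the two hydrogens. The forecaster reasoned that the pyridone N6-H6 bond should be acidic and that the alkoxide should be the strongest base present. It expected H6 to lead, with the proton close to the centre between N6 and O5. It reasoned that protonating the neutral O10 should be less favourable until the ring gained anionic character. The forecaster expected H3 to stay mostly on N3. It pictured H3-O10 as a close contact and no formed bond.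

I turn to the calculation. A neural network potential named OrbMol v2 provided both geometries and energies. Gas-phase electronic energy is meant, measured from the starting minimum, save where noted; in that minimum the molecules form a single complex.

I commit to the height of the step. The computation gives a 5.2 kcal/mol barrier. The blind forecast of 3.0 kcal/mol for the barrier lies 2.2 kcal/mol under the calculated value. Next comes a reaction energy that comes to -0.3 kcal/mol from the first minimum to the last, the products staying together as one complex. At this level, and between these two minima, the step releases less energy than the forecaster expected. A single initial conformer lies behind the barrier.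

On to the geometry, and I want the bonds one at a time. GFN2-xTB supplied the bond orders, of Wiberg's kind. The saddle point shows a bond order of 0.65 for N3-H3 at the transition state and a bond order of 0.37 for N6-H6. The two new bonds stand at a bond order of 0.50 for O5-H6 and a bond order of 0.24 for H3-O10. The carbonyl bond of the pyridone has a bond order of 1.38 for O10-C1.

Lengths now. I begin on the side of O5. The product has O5-H6 measuring 1.00 Å in the path's last minimum, and the saddle point has O5-H6 measuring 1.16 Å at the saddle point. Across N3, the reactant has N3-H3 of length 1.05 Å at the path's reactant end, and the saddle point has an N3-H3 length of 1.12 Å at the saddle.

I go over to the pyridone. Its O10 carries H3 in the product, with an H3-O10 length of 1.01 Å at the end of the path, and the saddle point has H3-O10 of length 1.42 Å at the transition state. The guess of 1.45 Å for H3-O10 is 0.03 Å longer than the calculated value.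

One bond remains. The reactant has N6-H6 at 1.05 Å at the path's reactant end, and the saddle point has N6-H6 measuring 1.34 Å at the transition state. The forecast of 1.30 Å for N6-H6 is 0.04 Å shorter than the calculated value. The potential mimics ωB97M-V in def2-TZVPD. To agree with DFT on like steps, the energy of the saddle point was lowered by three tenths of a kcal/mol.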